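Start with the alkyne, `CCOC(=O)C[C:9]#[CH:3]`. One end of the triple bond, C3, carries a single hydrogen. The other end, C9, carries a methylene group, and that methylene links to the ethyl ester. The carbonyl of the ester stands one carbon away from C9. The partner is diazomethane, `[CH2:2]=[N+:5]=[N-:7]`. C2 is a bare methylene end with two hydrogens, N5 in the middle carries the plus charge, and N7 at the outer end carries the minus charge.

Two new bonds have to join these molecules into a ring, and the three atoms C2, N5 and N7 can meet the alkyne in two ways. One way is the substituted carbon at nitrogen path, `[CH2:2]=[N+:5]=[N-:7].CCOC(=O)C[C:9]#[CH:3]>>CCOC(=O)C[C:9]1=[CH:3][CH2:2][N:5]=[N:7]1`. Here C2-C3 forms and N7-C9 forms, so the ester chain ends up on a ring carbon bonded to nitrogen. The other way is the substituted carbon at carbon path, `[CH2:2]=[N+:5]=[N-:7].CCOC(=O)C[C:9]#[CH:3]>>CCOC(=O)C[C:9]1=[CH:3][N:7]=[N:5][CH2:2]1`. Here C2-C9 forms and N7-C3 forms, so the ester chain ends up on a ring carbon bonded to C2. Each product has a ring of five atoms, and C2-N5 drops to a single bond and C3-C9 to a double bond on both paths.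

The forecaster reasoned that the filled orbital of the dipole would be largest at C2. It reasoned, probably mistakenly, that the alkyl chain would push density toward C9 and that the empty orbital of the alkyne would be concentrated at C3 (an alkyl group usually pushes π density toward the far carbon, here C3). On that reasoning, the forecaster argued that the best orbital match would be C2 with C3 and N7 with C9. It thought that the ester chain would have more room beside the slim nitrogen N7 than beside C2. The forecaster expected that the substituted carbon at nitrogen path would have the lower barrier.

Energies are given in electronic energy at ωB97M-V/def2-TZVP//B3LYP-D3(BJ)/def2-SVP in the gas phase and a barrier is counted from the separated molecules, unless something else is named. The blind forecast that the substituted carbon at nitrogen path would have the lower barrier does not hold: the barrier in electronic energy above the separated molecules at ωB97M-V/def2-TZVP//B3LYP-D3(BJ)/def2-SVP in the gas phase on the substituted carbon at carbon path, 16.0 kcal/mol, and that on the substituted carbon at nitrogen path, 16.0 kcal/mol, are about the same.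

Now the two saddle points, taken one at a time. In each, the reacting atoms form a ring of five atoms. One saddle point shows C2-C3 at 2.24 Å and N7-C9 at 2.38 Å at the transition state of the substituted carbon at nitrogen path. Its rival shows C2-C9 at 2.23 Å and N7-C3 at 2.36 Å at the transition state of the substituted carbon at carbon path.

Back to the energies, with the two paths set side by side: the barrier in electronic energy above the separated molecules at ωB97M-V/def2-TZVP//B3LYP-D3(BJ)/def2-SVP in the gas phase of the substituted carbon at nitrogen path and that of the substituted carbon at carbon path lie 0.0 kcal/mol apart, which counts as about the same. On these barriers, the substituted carbon at carbon path and the substituted carbon at nitrogen path lie too close to name a winner.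

How far along are the bonds at these saddle points? For that question, bond orders are Wiberg bond orders in the IAO basis, at B3LYP-D3(BJ)/def2-SVP. The transition state is early in both paths. The two paths are about the same in the mean share of their change in bond order that the two forming bonds have made and the synchronicity, all at the transition state.

The products are the next thing to compare, two ring isomers from the same starting pair that differ in where the two nitrogens stand. Between the two ends of the reaction, the reaction energy in electronic energy between the separate, relaxed molecules of the two sides at ωB97M-V/def2-TZVP//B3LYP-D3(BJ)/def2-SVP in the gas phase on the substituted carbon at carbon path, -58.4 kcal/mol, is higher than that on the substituted carbon at nitrogen path, -59.7 kcal/mol.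

A second pair of barriers completes the comparison. The barrier in electronic energy above the separated molecules at B3LYP-D3(BJ)/def2-SVP in the gas phase on the substituted carbon at carbon path, 12.1 kcal/mol, and that on the substituted carbon at nitrogen path, 12.9 kcal/mol, are about the same.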